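Do the two new ring bonds in this step have the same length at the saddle point? Note to self: work from the drawing and ask the questions before touching any number.

The reaction as drawn: `c1[nH]ncc1Nc1nccc(n1)Nc1cc(ccc1)[C:9]#[CH:4].c1(ccc(F)cc1)C[N:6]=[N+:8]=[N-:2]>>n1ccc(Nc2cccc(-[c:9]3[n:6]([n:8][n:2][cH:4]3)Cc3ccc(cc3)F)c2)nc1Nc1c[nH]nc1`

In kind, the step is a cycloaddition of an azide to a terminal alkyne that gives the 1,5-triazole.

Reading the labels: the substrate's alkyne has C4, the terminal carbon with its hydrogen, and C9, the inner carbon, which carries the aryl ring. The fluorobenzyl azide has a chain of three nitrogens: N6 carries the benzylic methylene, N8 sits in the middle and N2 is the terminal one. Two bonds form, C4-N2 and C9-N6, and none breaks as drawn. This pairing puts the aryl-bearing carbon next to the benzyl-bearing nitrogen in the product's triazole ring. C9-N6 joins the two atoms that bear groups; C4-N2 joins the two that bear none, apart from the hydrogen on C4.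

What is open? How long are the two forming bonds at the transition state, and what bond orders do they have there? What has become of C4-C9, N6-N8 and N8-N2? Which partner gives up charge? What is the barrier, and where does the step finish in energy?

A note on terms for what comes: charges and Wiberg bond orders stem from GFN2-xTB.

Now the transition state, forming distances: OrbMol v2 (a neural network potential) gave the energies and geometries. The potential approximates ωB97M-V/def2-TZVPD. Energies and geometries both include a correction from a small network taught on like steps at the potential's target DFT level.

C4-N2 at the saddle point, 2.14 Å, and C9-N6, 2.15 Å, are about the same.

In bond-order terms the forming pair carries a bond order of 0.28 for C4-N2 at the saddle point and a bond order of 0.23 for C9-N6. The alkyne and the azide chain carry a bond order of 2.53 for C4-C9, a bond order of 1.49 for N6-N8 and a bond order of 2.05 for N8-N2.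

Which way does charge go between the partners? The substrate has given up electron density at the transition state, and the fluorobenzyl azide has taken up electron density at the transition state.

For comparison with the forming distances, the new ring bonds show C4-N2 at 1.36 Å at the product end of the path and a C9-N6 distance of 1.35 Å at the product end of the path.

Energies next, and how high the saddle point stands.

A convention for these numbers: energies are gas-phase electronic energy, measured from the partners' complex.

The calculation finds an activation barrier of 22.9 kcal/mol. The start is one located arrangement of the partners, in one conformer, which need not be the lowest.

On the product side comes an energy change of -70.7 kcal/mol from start to end of the path.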